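When the diene `COC1=CC=CC1` meets the aldehyde `CCC[CH:8]=[O:3]`, what becomes of the barrier if the propyl group on the carbonyl carbon C8 is replaced by a difluoromethyl group, as in `O=CC(F)F`?

The propyl reaction as drawn is `CO[C:5]1=[CH:7][CH:4]=[CH:6]C1.CCC[CH:8]=[O:3]>>CCC[C@@H:8]1[C@@H:6]2C[C@@:5](OC)([CH:7]=[CH:4]2)[O:3]1`. The diene carries its methoxy group on C5, and a methylene carbon links C5 to C6. The two new bonds are C6-C8 and C5-O3, and a bridged product closes. C8-O3 drops to a single bond, C6-C4 drops to a single bond, C7-C5 drops to a single bond, and C4-C7 rises to a double bond. The group that is varied stands on C8, an atom that gains a bond, and everything else in the two reactions is identical. The open questions follow from that position. Does a group on C8 alter the barrier at all? Does it touch C6-C8, the bond at its own atom, in a different way from C5-O3, the bond at the neighbouring oxygen? Does the energy of the whole step differ?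

Energies are given in electronic energy at ωB97M-V/def2-TZVP//B3LYP-D3(BJ)/def2-SVP in the gas phase and a barrier is counted from the separated molecules, unless something else is named. In the calculation, going from the difluoromethyl member to the propyl member raises the barrier in electronic energy above the separated molecules at ωB97M-V/def2-TZVP//B3LYP-D3(BJ)/def2-SVP in the gas phase by 8.7 kcal/mol, from 8.0 kcal/mol to 16.7 kcal/mol.

The next place to look is the transition state of each member. The propyl transition state is exo, with the reacting atoms in a ring of six atoms; the difluoromethyl transition state is exo, also with a ring of six atoms. Beginning at the atom that carries the group, how far has C6-C8 come in each, and how far has C5-O3 come beside it? The bond orders are of Wiberg's kind, in the IAO basis, at B3LYP-D3(BJ)/def2-SVP. For the aldehyde with the propyl group, C6-C8 is further along than C5-O3 at the transition state of the propyl member. Turning to the fluorinated aldehyde, at the transition state of the difluoromethyl member, C5-O3 is less advanced than C6-C8. Set side by side, the two members are about the same in the mean share of their change in bond order that the two forming bonds have made, the share of its change in bond order that C6-C8 has made, the share of its change in bond order that C5-O3 has made and the synchronicity, all at the transition state.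

Where does each step end? By the computed energies, the reaction energy in electronic energy between the separate, relaxed molecules of the two sides at ωB97M-V/def2-TZVP//B3LYP-D3(BJ)/def2-SVP in the gas phase for the propyl member, -13.3 kcal/mol, is higher than that for the difluoromethyl member, -20.9 kcal/mol.

The energies of the optimised geometries themselves complete the comparison: the barrier in electronic energy above the separated molecules at B3LYP-D3(BJ)/def2-SVP in the gas phase for the propyl member, 13.1 kcal/mol, is higher than that for the difluoromethyl member, 3.9 kcal/mol.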